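`C[C@H:7]1[C:3](=[O:5])[CH2:6][CH:1]=[C:2]1c1ccccc1F`

Question: which atoms and bonds does this step change, and what does the calculation give for it? Answer: the drawing puts a carbonyl group at C3, a methyl group on C7 and an ortho-fluorophenyl group on the neighbouring C2, in `C[C@H:7]1[C:3](=[O:5])[CH2:6][CH:1]=[C:2]1c1ccccc1F>>C/[CH:7]=[C:2](\c1ccccc1F)[CH:1]=[CH2:6].[C-:3]#[O+:5]`. As drawn, from left to right, this step is a cheletropic loss of carbon monoxide from a cyclic ketone to a diene. The reactant is a ketone with a five-membered ring. Its carbonyl carbon C3, double-bonded to O5, has C7 on one side and the methylene carbon C6 on the other. C7 carries the methyl group and one hydrogen, is drawn with a defined configuration, and is joined to C2. C2 holds the aryl group and a double bond to C1, and C1 bears one hydrogen and is joined to C6. The products are two molecules: the open-chain diene, with C6 as its methylene end, and carbon monoxide. C7-C3 and C6-C3 break, and no new bond joins two atoms that were apart on the reactant side. C3 leaves with O5, and C3-O5 rises to a triple bond, drawn with a formal negative charge on C3 and a formal positive charge on O5. C7-C2 rises to a double bond, C1-C6 rises to a double bond, and C2-C1 drops to a single bond. In the diene, the methyl group on C7 and the aryl group on C2 are drawn on the same side of C7-C2. The geometries come from B3LYP-D3(BJ)/def2-SVP and stay the same at both levels; all energies are electronic energies in the gas phase; by reaction energy is meant the difference between the separate, relaxed molecules of the two sides. For this step the calculation gives a reaction energy of 23.8 kcal/mol at M06-2X/def2-TZVP and of 25.1 kcal/mol at ωB97M-V/def2-TZVP; the shift is +1.3 kcal/mol. Within the class, over 454 counted steps, shifts run from +1.0 kcal/mol to +2.6 kcal/mol in eight cases of ten, with a median of +1.8 kcal/mol; this step is among those counted and lies inside that span. For a further step in this class, the estimate of the reaction energy at ωB97M-V/def2-TZVP is the value at M06-2X/def2-TZVP plus 1.8 kcal/mol; 0.8 kcal/mol is the margin (how far that span reaches from its median); the margin is on the shift between the two levels alone, not on how accurate either level is. This step by the rule: 23.8 kcal/mol plus 1.8 kcal/mol comes to 25.6 kcal/mol, against 25.1 kcal/mol at ωB97M-V/def2-TZVP, 0.5 kcal/mol away, inside the margin.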